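Chlorine and an aldehyde group are what stand out around the reacting atoms of `Cl[C:7]1=[CH:2][CH:6]=[CH:1]C1.O=C/[CH:8]=[CH:4]/Cl>>O=C[C@H:8]1[C@:7]2(Cl)C[C@@H:1]([CH:6]=[CH:2]2)[C@@H:4]1Cl`. As drawn, from left to right, this step is a Diels-Alder reaction.

The diene, `Cl[C:7]1=[CH:2][CH:6]=[CH:1]C1`, is a ring of five carbons. Its two double bonds, C7-C2 and C6-C1, are joined through the single bond C2-C6, and an unlabelled methylene carbon closes the ring between C1 and C7. Chlorine sits on C7, one end of the diene, while C1, the other end, carries a hydrogen. The inner carbons C2 and C6 carry one hydrogen each.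

The alkene, `O=C/[CH:8]=[CH:4]/Cl`, is an open chain of three carbons with an aldehyde group at one end and chlorine at the other. Its double bond is C8-C4. C8 carries the aldehyde group and C4 the chlorine, each beside one hydrogen, and the two groups stand trans across that bond as drawn.

Two bonds form, C7-C8 and C1-C4. The chlorine-bearing end of the diene joins the aldehyde-bearing carbon of the alkene, and the hydrogen-bearing end joins the chlorine-bearing carbon. C7-C2, C6-C1 and C8-C4 each drop to a single bond, and C2-C6 rises to a double bond. At the saddle point the reacting atoms form a ring of six atoms; the transition state is endo, with the diene s-cis.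

The product, `O=C[C@@H:8]1[C@@H:4](Cl)[C@@H:1]2[CH:6]=[CH:2][C@@:7]1(Cl)C2`, is a bridged bicycle with the methylene carbon as the bridge between C7 and C1. C7 is a bridgehead bearing chlorine, and C1 is a bridgehead bearing hydrogen.

Electronic energies in the gas phase, barriers from the separated molecules; both levels on geometries from B3LYP-D3(BJ)/def2-SVP. This step's barrier reads 17.5 kcal/mol at B3LYP/def2-SVP and 6.4 kcal/mol at B3LYP-D3(BJ)/def2-SVP, a move by -11.1 kcal/mol. That move has a median of -10.5 kcal/mol in its class (3,831 steps computed alike) and runs from -12.3 kcal/mol to -9.0 kcal/mol in eight of ten: this step lies inside that span. A next step of this class computed alike: its barrier at B3LYP/def2-SVP plus the class's median, give or take 1.8 kcal/mol, is what to expect at B3LYP-D3(BJ)/def2-SVP: it held in eight of ten or more of these steps. For this step too the sum came within the allowance: 7.0 kcal/mol, 0.6 kcal/mol from its barrier at B3LYP-D3(BJ)/def2-SVP.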